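Both paths start from the same pair of molecules. I write them down: the azide `Clc1ccc([N:7]=[N+:6]=[N-:5])cc1` and the alkyne `C1CC1[C:2]#[CH:9]`. In the azide, N7 carries the chlorinated aryl ring, N6 stands in the middle and N5 is the terminal nitrogen. In the alkyne, C2 carries the cyclopropyl group and C9 carries the hydrogen. The azide has two ends, N7 and N5. The triple bond has two ends, C2 and C9. Each end of one molecule has to meet an end of the other. Either way two new bonds form, and the product holds a ring of five atoms. The aryl ring stays on N7 and the cyclopropyl group stays on C2. N7, N6 and N5 stay linked in one chain. All of that is common ground. The pairing is what differs.

I take the substituted carbon at terminal nitrogen path now: `Clc1ccc([N:7]=[N+:6]=[N-:5])cc1.C1CC1[C:2]#[CH:9]>>Clc1ccc(-[n:7]2[n:6][n:5][c:2](C3CC3)[cH:9]2)cc1`. Here N7-C9 and N5-C2 form. The product is `Clc1ccc(-[n:7]2[cH:9][c:2](C3CC3)[n:5][n:6]2)cc1`. In that ring, C9 stands between N7 and C2, and C2 is bonded to N5. Next comes the substituted carbon at substituted nitrogen path: `Clc1ccc([N:7]=[N+:6]=[N-:5])cc1.C1CC1[C:2]#[CH:9]>>Clc1ccc(-[n:7]2[n:6][n:5][cH:9][c:2]2C2CC2)cc1`. Here N7-C2 and N5-C9 form. The product is `Clc1ccc(-[n:7]2[n:6][n:5][cH:9][c:2]2C2CC2)cc1`. In that ring, C2 stands between N7 and C9, and the cyclopropyl group lies next to the nitrogen that bears the aryl ring.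

Three questions are open. How far have the new bonds come at each transition state? How high is each barrier? Which pairing comes out favoured, if either?

I fix my terms before I read any geometry: by bond order is meant the Wiberg bond order in the IAO basis, by charge the IAO charge, at B3LYP-D3(BJ)/def2-SVP.

I start with the pairing of C2 with N5. In the optimised structure, N7-C9 at the transition state of the substituted carbon at terminal nitrogen path, 2.21 Å, is longer than N5-C2, 2.16 Å. How far has each of these bonds come? N5-C2 and N7-C9 are about equally far along at the transition state of the substituted carbon at terminal nitrogen path.

Now the pairing of C2 with N7. I read both distances here as well: N7-C2 at the transition state of the substituted carbon at substituted nitrogen path, 2.31 Å, is longer than N5-C9, 2.08 Å.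

That settles the geometry I set out to read. I turn to the energy. What follows is electronic energy at ωB97M-V/def2-TZVP on geometries from B3LYP-D3(BJ)/def2-SVP in the gas phase, with each barrier counted from the separated molecules, wherever nothing else is named. Setting the two paths side by side, from the substituted carbon at substituted nitrogen path to the substituted carbon at terminal nitrogen path the barrier in electronic energy above the separated molecules at ωB97M-V/def2-TZVP//B3LYP-D3(BJ)/def2-SVP in the gas phase goes up by 1.1 kcal/mol, from 19.2 kcal/mol to 20.3 kcal/mol. I can place the verdict now: the substituted carbon at substituted nitrogen path is favoured over the substituted carbon at terminal nitrogen path, of the paths computed.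

What sets the two transition states apart? I take this one question at a time. Where do they stand along their paths? The transition state is early in both paths. What about the charge on the azide ends? At the nitrogen that bears the aryl ring, the charge on N7 at the transition state of the substituted carbon at terminal nitrogen path, -0.17 e, is more positive than that at the transition state of the substituted carbon at substituted nitrogen path, -0.20 e. At the other end of the azide, the charge on N5 at the transition state of the substituted carbon at substituted nitrogen path, -0.13 e, and that at the transition state of the substituted carbon at terminal nitrogen path, -0.14 e, are about the same.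

I go on to the alkyne carbons, one pairing at a time. The calculation has C9 with a charge of -0.21 e at the transition state of the substituted carbon at terminal nitrogen path and C2 with a charge of -0.03 e. Beside these stand C2 with a charge of 0.01 e at the transition state of the substituted carbon at substituted nitrogen path and C9 with a charge of -0.23 e.

What about the two products? The reaction energy in electronic energy between the separate, relaxed molecules of the two sides at ωB97M-V/def2-TZVP//B3LYP-D3(BJ)/def2-SVP in the gas phase on the substituted carbon at substituted nitrogen path, -71.5 kcal/mol, and that on the substituted carbon at terminal nitrogen path, -72.3 kcal/mol, are about the same.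

One pair of barriers remains. The barrier in electronic energy above the separated molecules at B3LYP-D3(BJ)/def2-SVP in the gas phase on the substituted carbon at substituted nitrogen path, 13.1 kcal/mol, is lower than that on the substituted carbon at terminal nitrogen path, 14.8 kcal/mol.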